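Two bonds have to break in `COc1cccc(-c2cc3[c:5]([C:9](=[O:4])[O-:3])[n:1][o:7][c:6]3cc2F)c1>>COc1cccc(-c2cc([C:5]#[N:1])[c:6]([O-:7])cc2F)c1.[C:9](=[O:4])=[O:3]`: C9-C5 and N1-O7. As drawn, from left to right, this step is a Kemp decarboxylation, in which a 1,2-benzisoxazole-3-carboxylate loses carbon dioxide as the N-O bond breaks, drawn as one step. I read the reactant first. It has a five-membered ring fused to a benzene ring. C5 sits in the five-membered ring and carries the carboxylate carbon C9. N1 is bonded to C5 and to O7, and O7 is bonded to C6. The negative charge is drawn on O3.

Now the product side. C9 leaves with O3 and O4 as carbon dioxide, and O3-C9 rises to a double bond. N1 stays on C5, and C5-N1 ends as the triple bond of the cyano group. O7 stays on C6 and now carries the negative charge. The fluorine and the methoxyphenyl ring are drawn alike on both sides.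

How high is the saddle point between these two ends? Which number do I call the barrier? What happens to it when I change the kind of energy? What happens when I change the level?

I fix my convention. Energies are given in electronic energy at ωB97M-V/def2-TZVP//B3LYP-D3(BJ)/ma-def2-SVP (with p functions on hydrogen) in a conductor-like polarizable continuum model of acetonitrile and a barrier is counted from the reactant at its lowest located minimum, unless something else is named; the geometries were optimised in that medium too. I start from the bare electronic energy, and the calculation gives a barrier that comes to 26.6 kcal/mol in electronic energy above the reactant at its lowest located minimum at ωB97M-V/def2-TZVP//B3LYP-D3(BJ)/ma-def2-SVP (with p functions on hydrogen) in a conductor-like polarizable continuum model of acetonitrile. I put in the zero-point energy and write down a barrier that comes to 23.8 kcal/mol in electronic energy with zero-point energy above the reactant at its lowest located minimum at ωB97M-V/def2-TZVP//B3LYP-D3(BJ)/ma-def2-SVP (with p functions on hydrogen) in a conductor-like polarizable continuum model of acetonitrile. Enthalpy comes next, and I get a barrier that comes to 24.3 kcal/mol in enthalpy above the reactant at its lowest located minimum at ωB97M-V/def2-TZVP//B3LYP-D3(BJ)/ma-def2-SVP (with p functions on hydrogen) in a conductor-like polarizable continuum model of acetonitrile.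

The free energy of activation is the difference in Gibbs free energy between the saddle point and the reactant. With harmonic modes I have a barrier that comes to 23.3 kcal/mol in free energy (harmonic, 1 atm) above the reactant at its lowest located minimum at ωB97M-V/def2-TZVP//B3LYP-D3(BJ)/ma-def2-SVP (with p functions on hydrogen) in a conductor-like polarizable continuum model of acetonitrile. I switch the low modes and note a barrier that comes to 23.4 kcal/mol in free energy (low modes after Grimme, 1 atm) above the reactant at its lowest located minimum at ωB97M-V/def2-TZVP//B3LYP-D3(BJ)/ma-def2-SVP (with p functions on hydrogen) in a conductor-like polarizable continuum model of acetonitrile. Now the standard state: the harmonic treatment stands at a barrier that comes to 23.3 kcal/mol in free energy (harmonic, 1 M) above the reactant at its lowest located minimum at ωB97M-V/def2-TZVP//B3LYP-D3(BJ)/ma-def2-SVP (with p functions on hydrogen) in a conductor-like polarizable continuum model of acetonitrile. The other treatment stands at a barrier that comes to 23.4 kcal/mol in free energy (low modes after Grimme, 1 M) above the reactant at its lowest located minimum at ωB97M-V/def2-TZVP//B3LYP-D3(BJ)/ma-def2-SVP (with p functions on hydrogen) in a conductor-like polarizable continuum model of acetonitrile.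

Now the level of theory. Keeping the structures of the saddle point and of the minima on both sides as B3LYP-D3(BJ)/ma-def2-SVP (with p functions on hydrogen) gave them, the barrier in electronic energy above the reactant at its lowest located minimum in a conductor-like polarizable continuum model of acetonitrile is 18.9 kcal/mol at B3LYP-D3(BJ)/ma-def2-SVP (with p functions on hydrogen), 16.0 kcal/mol at B3LYP-D3(BJ)/def2-TZVP, 23.0 kcal/mol at PBE0-D3(BJ)/def2-TZVP and 26.6 kcal/mol at ωB97M-V/def2-TZVP.

That done, I turn to where the step leads. The calculation finds a reaction energy of -28.1 kcal/mol in electronic energy between the minima at the two ends of the path at B3LYP-D3(BJ)/ma-def2-SVP (with p functions on hydrogen) in a conductor-like polarizable continuum model of acetonitrile. The step has a reaction energy of -29.0 kcal/mol in electronic energy between the minima at the two ends of the path at ωB97M-V/def2-TZVP//B3LYP-D3(BJ)/ma-def2-SVP (with p functions on hydrogen) in a conductor-like polarizable continuum model of acetonitrile.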